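`COc1ccc(/[CH:6]=[CH:1]/[CH2:8][Si:5](F)(F)F)cc1`

Si5-C6 has to form and Si5-C8 has to break in `COc1ccc(/[CH:6]=[CH:1]/[CH2:8][Si:5](F)(F)F)cc1>>COc1ccc([C@@H:6]([CH:1]=[CH2:8])[Si:5](F)(F)F)cc1`. The step drawn here, read from left to right, is a 1,3-silyl shift of an allylsilane. In the reactant, `COc1ccc(/[CH:6]=[CH:1]/[CH2:8][Si:5](F)(F)F)cc1`, Si5 carries three fluorine atoms and is bonded to C8, a methylene carbon. C8 is joined to C1, and C1 is joined by the drawn double bond to C6, which carries the aromatic ring with its methoxy group in the para position. In the product, `[CH2:8]=[CH:1][C@H:6](c1ccc(OC)cc1)[Si:5](F)(F)F`, the same silicon atom with its three fluorines stands on C6, which now bears silicon, the ring and one hydrogen. C6 is drawn there as a stereocentre with one definite configuration. C1 and C8 make up a terminal vinyl group, and C8 carries two hydrogens and no silicon. The chain of C8, C1 and C6 keeps its three carbons in the same sequence, with C1 between the other two; what differs is the carbon that holds Si5. The drawn carbon-carbon bonds change as well: C8-C1 rises to a double bond, and C1-C6 drops to a single bond. The aromatic ring and the methoxy group are drawn alike on both sides. What remains open is the position of the transition state on the path, its height, and the extent of the bond changes there. The path can now be followed from the reactant end through these atoms. What follows is electronic energy at B3LYP-D3(BJ)/def2-SVP in the gas phase wherever nothing else is named, with each barrier counted from the minimum at the reactant end of the path. Throughout, the bond orders are of Wiberg's kind, in the IAO basis. The path has a single stage.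

Where does the transition state lie? The transition state comes at 54% of the stretch of the path in which the bonds change. The atom to look at there is Si5, with its bonds to C6 and C8: at 54% of the stretch of the path in which the bonds change the electronic energy at B3LYP-D3(BJ)/def2-SVP in the gas phase is 47.6 kcal/mol above the minimum at the reactant end of the path, with Si5-C6 at 2.17 Å (bond order 0.34), Si5-C8 at 2.22 Å (0.31). How high does this transition state stand? The climb comes out as a barrier in electronic energy above the minimum at the reactant end of the path at B3LYP-D3(BJ)/def2-SVP in the gas phase that comes to 47.6 kcal/mol. Next to it stands a barrier in electronic energy above the minimum at the reactant end of the path at ωB97M-V/def2-TZVP//B3LYP-D3(BJ)/def2-SVP in the gas phase that comes to 47.7 kcal/mol. How far have the bond changes come at the transition state? Judged by how far the bond changes have come at the transition state, 53% on average (under 40% early, over 60% late), the transition state is central; the per cent of the stretch says where it lies on the way, which is another measure.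

Si5-C6 and Si5-C8 remain the bonds to look at along the path: at 100% of the stretch of the path in which the bonds change the electronic energy at B3LYP-D3(BJ)/def2-SVP in the gas phase is 25.6 kcal/mol above the minimum at the reactant end of the path, with Si5-C6 at 1.89 Å (bond order 0.76), Si5-C8 at 2.76 Å (0.06). At 100% of that stretch the path is not yet at its end: the energy there lies 19.5 kcal/mol above the minimum at the product end of the path. For the whole step the calculation finds a reaction energy of 6.1 kcal/mol in electronic energy between the minima at the two ends of the path at B3LYP-D3(BJ)/def2-SVP in the gas phase.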